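How high is the barrier of this step, and how much does that number depend on the level of theory?

Let us begin with the ring in which the bonds change: at the saddle point of the step `CO[C:5]([CH2:8][CH2:7][C:4](Cl)=[CH2:2])=[CH2:1]>>CO[C:5](=[CH2:8])[CH2:1][CH2:2][C:4](Cl)=[CH2:7]`, six reacting atoms form it, C1, C5, C8, C7, C4 and C2 in turn, lying roughly as in the boat form of cyclohexane. Now read the left side of the drawing. The chain runs from the methylene end C1 to C5, which carries the methoxy group, then through C8 and C7 to C4, which carries the chlorine, and on to the methylene end C2. Going over to the right side, C2-C1 forms and C7-C8 breaks. C4-C7 rises to a double bond, and C8-C5 rises to a double bond. C2-C4 drops to a single bond, and C5-C1 drops to a single bond. The step drawn here, read from left to right, is a Cope rearrangement. The molecules on the two sides of this step are the same, though atoms have changed places: the step is degenerate.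

You asked about levels, so let us see how these numbers are made. The saddle point and the minima on both sides were optimised at B3LYP-D3(BJ)/def2-SVP. Each of the four other levels is a single point: it takes those structures as they stand and works out the energy anew. That leaves two questions open. How high is the barrier at the geometry's own level? Which way does each other level shift that number, and by how much? Before any energy, one convention: what follows is electronic energy at B3LYP-D3(BJ)/def2-SVP in the gas phase, with each barrier counted from the reactant at its lowest located minimum, wherever nothing else is named.

Take the shifts one at a time, and note the size and direction of each. The first single point brings us this: set against B3LYP-D3(BJ)/def2-SVP, B3LYP/6-31G(d)//B3LYP-D3(BJ)/def2-SVP raises the barrier, counted from the reactant at its lowest located minimum, by 2.3 kcal/mol; both barriers are in electronic energy in the gas phase. With the same basis set comes the second single point: set against B3LYP-D3(BJ)/def2-SVP, B3LYP-D3(BJ)/6-31G(d)//B3LYP-D3(BJ)/def2-SVP moves the barrier, counted from the reactant at its lowest located minimum, by 0.8 kcal/mol: the two values count as about the same; both barriers are in electronic energy in the gas phase. The third single point differs from the geometry's own level in both functional and basis set: set against B3LYP-D3(BJ)/def2-SVP, M06-2X/def2-TZVP//B3LYP-D3(BJ)/def2-SVP raises the barrier, counted from the reactant at its lowest located minimum, by 5.4 kcal/mol; both barriers are in electronic energy in the gas phase. The fourth keeps the basis set of the geometry's own level: set against B3LYP-D3(BJ)/def2-SVP, ωB97X-D/def2-SVP//B3LYP-D3(BJ)/def2-SVP raises the barrier, counted from the reactant at its lowest located minimum, by 6.9 kcal/mol; both barriers are in electronic energy in the gas phase.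

Now for the barriers themselves, in the same order. The reference for all four shifts is a barrier of 41.6 kcal/mol above the reactant at its lowest located minimum, in electronic energy at B3LYP-D3(BJ)/def2-SVP in the gas phase. The first single point carries a barrier of 43.9 kcal/mol above the reactant at its lowest located minimum, in electronic energy at B3LYP/6-31G(d)//B3LYP-D3(BJ)/def2-SVP in the gas phase. For the second, the calculation finds a barrier of 40.8 kcal/mol above the reactant at its lowest located minimum, in electronic energy at B3LYP-D3(BJ)/6-31G(d)//B3LYP-D3(BJ)/def2-SVP in the gas phase. The third comes with a barrier of 47.0 kcal/mol above the reactant at its lowest located minimum, in electronic energy at M06-2X/def2-TZVP//B3LYP-D3(BJ)/def2-SVP in the gas phase. The fourth has a barrier of 48.5 kcal/mol above the reactant at its lowest located minimum, in electronic energy at ωB97X-D/def2-SVP//B3LYP-D3(BJ)/def2-SVP in the gas phase.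

One quantity remains: what separates the two ends of the path at each level? The geometry's own level has a reaction energy that comes to 0.0 kcal/mol between the reactant and the product, each at its lowest located minimum, in electronic energy at B3LYP-D3(BJ)/def2-SVP in the gas phase. The first single point has a reaction energy that comes to 0.0 kcal/mol between the reactant and the product, each at its lowest located minimum, in electronic energy at B3LYP/6-31G(d)//B3LYP-D3(BJ)/def2-SVP in the gas phase. The second brings a reaction energy that comes to 0.0 kcal/mol between the reactant and the product, each at its lowest located minimum, in electronic energy at B3LYP-D3(BJ)/6-31G(d)//B3LYP-D3(BJ)/def2-SVP in the gas phase. The third comes with a reaction energy that comes to 0.0 kcal/mol between the reactant and the product, each at its lowest located minimum, in electronic energy at M06-2X/def2-TZVP//B3LYP-D3(BJ)/def2-SVP in the gas phase. The fourth carries a reaction energy that comes to 0.0 kcal/mol between the reactant and the product, each at its lowest located minimum, in electronic energy at ωB97X-D/def2-SVP//B3LYP-D3(BJ)/def2-SVP in the gas phase.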